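Class, start with the drawing: `[CH2:3]=[NH+:9][CH2-:8].C[C:4](C1CCC1)=[CH2:1]>>C[C@@:4]1(C2CCC2)[CH2:8][NH:9][CH2:3][CH2:1]1`. What sits on the alkene? C4 carries a methyl group and a cyclobutyl ring, while C1 is a bare methylene end. What sits on the dipole? C3 and C8 are its two carbon ends, and N9 stands in the middle, bearing a hydrogen and the positive charge. C3-C1 forms and C8-C4 forms. The product is a five-membered ring holding one nitrogen.

Now the one change. Take this alkene as the partner instead: `[CH2:1]=[C:4](C)C(OC)OC`. The methyl group stays, and a dimethoxymethyl group stands where the cyclobutyl ring stood. Where does that change sit? Directly on C4, an atom that gains a bond, and you can see two oxygens on the carbon joined to C4.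

What would one expect from the structures alone? The forecaster reasoned that a plain hydrocarbon group like cyclobutyl would do nothing to help the addition. It expected the two oxygens to draw electron density out of the alkene and make C4 a better partner for the dipole. It thought the polar oxygens would also stabilise the approaching dipole, which it mistook for a cation, though the dipole is neutral overall. The forecaster concluded that the dimethoxymethyl member would have the lower barrier. It guessed a size for that gap too.

What follows is electronic energy at ωB97M-V/def2-TZVP on geometries from B3LYP-D3(BJ)/def2-SVP in the gas phase, with each barrier counted from the separated molecules, wherever nothing else is named. As for the ordering of the two members, the blind forecast that the dimethoxymethyl member would have the lower barrier holds: the barrier in electronic energy above the separated molecules at ωB97M-V/def2-TZVP//B3LYP-D3(BJ)/def2-SVP in the gas phase for the cyclobutyl member, 2.3 kcal/mol, is higher than that for the dimethoxymethyl member, 0.4 kcal/mol. The blind forecast of 2.0 kcal/mol for the gap by which the dimethoxymethyl member would lie below the other, both barriers taken in electronic energy above the separated molecules at ωB97M-V/def2-TZVP//B3LYP-D3(BJ)/def2-SVP in the gas phase, came out 0.1 kcal/mol too large, which counts as a hit. In the calculation, the barrier in electronic energy above the separated molecules at ωB97M-V/def2-TZVP//B3LYP-D3(BJ)/def2-SVP in the gas phase of the cyclobutyl member lies 1.9 kcal/mol above that of the dimethoxymethyl member. The level used for the geometries gives a pair of its own: the barrier in electronic energy above the separated molecules at B3LYP-D3(BJ)/def2-SVP in the gas phase for the cyclobutyl member, -0.4 kcal/mol, is higher than that for the dimethoxymethyl member, -3.0 kcal/mol.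

Now go to the transition states, where the reacting atoms form a ring of five atoms on the exo path in both members. One note before you read them: the bond orders are of Wiberg's kind, in the IAO basis, at B3LYP-D3(BJ)/def2-SVP. How far has each member come along the path? The transition state is early in both members.

The group stands on C4. The next bond to ask about is C8-C4. The two members are about the same in the C8-C4 distance, the share of its change in bond order that C3-C1 has made and the share of its change in bond order that C8-C4 has made, all at the transition state. And what of C3-C1, at the methylene end? C3-C1 at the transition state of the cyclobutyl member, 2.49 Å, is shorter than that bond at the transition state of the dimethoxymethyl member, 2.56 Å.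

Now look at each member on its own. C3-C1 at the transition state of the cyclobutyl member, 2.49 Å, and C8-C4, 2.48 Å, are about the same, and C3-C1 and C8-C4 are about equally far along at the transition state of the cyclobutyl member. C8-C4 at the transition state of the dimethoxymethyl member, 2.51 Å, is shorter than C3-C1, 2.56 Å, and C3-C1 and C8-C4 are about equally far along at the transition state of the dimethoxymethyl member.

Where does the step end? The reaction energy in electronic energy between the separate, relaxed molecules of the two sides at ωB97M-V/def2-TZVP//B3LYP-D3(BJ)/def2-SVP in the gas phase for the dimethoxymethyl member, -73.1 kcal/mol, is lower than that for the cyclobutyl member, -70.8 kcal/mol.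

Does the C3-C1 distance at the transition state go along with the barrier here?

In this pair the lower barrier in electronic energy above the separated molecules at ωB97M-V/def2-TZVP//B3LYP-D3(BJ)/def2-SVP in the gas phase goes with the longer C3-C1 distance at the transition state.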